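`C[CH:1]=[C:6]=O.CO[CH:2]=[C:3]=O`

Start with what hangs on the reacting carbons. C1 carries a methyl group and a hydrogen, and it is double-bonded to C6, which holds an oxygen. C2 carries a methoxy group and a hydrogen, and it is double-bonded to C3, which holds the other oxygen. The reaction as drawn is `C[CH:1]=[C:6]=O.CO[CH:2]=[C:3]=O>>CO[C@@H:2]1[C:6](=O)[C@@H:1](C)[C:3]1=O`. The step drawn here, read from left to right, is a [2+2] cycloaddition of two ketenes to a cyclobutane-1,3-dione. The new bonds are C1-C3 and C6-C2. C1-C6 drops to a single bond, and C2-C3 drops to a single bond. The product has a four-membered ring with two ketone groups across from each other.

The forecaster reasoned, mistakenly, that the methoxy group would push electron density into C2 and make it a good attacker toward C6 (methoxy in fact donates toward the far carbon of a double bond, and C2 owes its nucleophilicity to the ketene oxygen). On the same premise, it reasoned that the methyl group would do the same for C1, though more weakly. The forecaster expected both effects to lower the barrier. It thought that bringing two substituted carbons together and losing two cumulene pi bonds would push back against that help. On the energy of the whole step, the forecaster reasoned that two new carbon-carbon single bonds would replace two weak pi bonds, and that the two remaining ketone groups would be strong. It expected the four-membered ring to take back a portion of that gain, but it still judged the net change to be clearly downhill.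

Now the height of the climb. Unless something else is named, an energy here is an electronic energy at ωB97M-V/def2-TZVP on geometries from B3LYP-D3(BJ)/def2-SVP in the gas phase, and a barrier is counted from the separated molecules. For this saddle point the calculation finds a barrier in electronic energy above the separated molecules at ωB97M-V/def2-TZVP//B3LYP-D3(BJ)/def2-SVP in the gas phase that comes to 10.1 kcal/mol. The blind forecast of 22.0 kcal/mol for the barrier in electronic energy above the separated molecules at ωB97M-V/def2-TZVP//B3LYP-D3(BJ)/def2-SVP in the gas phase came out 11.9 kcal/mol too high.

A chemist planning a reaction will want to know what that figure becomes in other kinds of energy. Zero-point energy comes next, with a barrier in electronic energy with zero-point energy above the separated molecules at ωB97M-V/def2-TZVP//B3LYP-D3(BJ)/def2-SVP in the gas phase that comes to 11.8 kcal/mol. Enthalpy follows, with a barrier in enthalpy above the separated molecules at ωB97M-V/def2-TZVP//B3LYP-D3(BJ)/def2-SVP in the gas phase that comes to 11.1 kcal/mol.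

The free energy of activation is the gap between the starting molecules and the saddle point that governs the rate of a step, with enthalpy and entropy both counted. On that scale the computed value is a barrier in free energy (harmonic, 1 atm) above the separated molecules at ωB97M-V/def2-TZVP//B3LYP-D3(BJ)/def2-SVP in the gas phase that comes to 24.1 kcal/mol. Going from electronic energy to free energy (harmonic, 1 atm) at B3LYP-D3(BJ)/def2-SVP in the gas phase raises the barrier, counted from the separated molecules, by 14.0 kcal/mol. Treating the low modes after Grimme gives a barrier in free energy (low modes after Grimme, 1 atm) above the separated molecules at ωB97M-V/def2-TZVP//B3LYP-D3(BJ)/def2-SVP in the gas phase that comes to 24.5 kcal/mol. For the change of standard state, the harmonic treatment gives a barrier in free energy (harmonic, 1 M) above the separated molecules at ωB97M-V/def2-TZVP//B3LYP-D3(BJ)/def2-SVP in the gas phase that comes to 22.2 kcal/mol, and the low-mode treatment gives a barrier in free energy (low modes after Grimme, 1 M) above the separated molecules at ωB97M-V/def2-TZVP//B3LYP-D3(BJ)/def2-SVP in the gas phase that comes to 22.6 kcal/mol.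

What remains is where the step leads. The path has a reaction energy in electronic energy between the minima at the two ends of the path at ωB97M-V/def2-TZVP//B3LYP-D3(BJ)/def2-SVP in the gas phase that comes to -33.3 kcal/mol. It also has a reaction energy in electronic energy between the minima at the two ends of the path at B3LYP-D3(BJ)/def2-SVP in the gas phase that comes to -31.7 kcal/mol. The step has a reaction energy in electronic energy between the separate, relaxed molecules of the two sides at ωB97M-V/def2-TZVP//B3LYP-D3(BJ)/def2-SVP in the gas phase that comes to -34.6 kcal/mol. The blind forecast of -30.0 kcal/mol for the reaction energy in electronic energy between the separate, relaxed molecules of the two sides at ωB97M-V/def2-TZVP//B3LYP-D3(BJ)/def2-SVP in the gas phase came out 4.6 kcal/mol too high.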